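The forecaster had only the drawn structures, the list of bonds that change, and the method to be used; it saw none of the computed energies or geometries. The starting material is `Fc1ccc([C@H:1]([CH2:5][CH:4]=[CH2:2])[CH:3]=[CH2:9])cc1` and the product is `Fc1ccc(/[CH:1]=[CH:3]\[CH2:9][CH2:2][CH:4]=[CH2:5])cc1`. C1 carries the fluorophenyl ring, a vinyl group made of C3 and C9, and an allyl group made of C5, C4 and C2. On the way to the product C5-C1 breaks and C2-C9 forms as the new bond. In the drawn structures C1-C3 rises to a double bond and C4-C5 rises to a double bond, while C2-C4 drops to a single bond and C3-C9 drops to a single bond. The six reacting carbons form a ring of six atoms at the transition state, in a chair shape.

The forecaster reasoned that the aryl group on C1 would steady radical-like character on that end of the breaking bond. It expected both partial bonds to stretch for that cause, and it expected the breaking bond to be the longer one. The forecaster argued that the ring would conjugate with the new double bond in the product, and it thought this would pull the transition state toward the reactant side. The forecaster judged that the cis alkene would put the aryl group in a pseudoaxial place and that this would add something to the barrier. The forecaster concluded that the barrier should still lie somewhat below that of the parent diene.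

Now to the optimised saddle point, starting with the new bond. It has C2-C9 measuring 2.17 Å at the transition state, on its way to C2-C9 measuring 1.54 Å at the product end of the path. The blind forecast of 2.15 Å for C2-C9 at the transition state is 0.02 Å shorter than the calculated value and counts as a hit. The bond that is given up starts as C5-C1 measuring 1.55 Å at the reactant end of the path, and at the saddle point the geometry has C5-C1 measuring 2.14 Å at the transition state. For this second distance, the forecast of 2.22 Å for C5-C1 is 0.08 Å longer than the calculated value and counts as a hit.

How far have the two bonds come in terms of bonding? A word on definitions: the bond orders are of Wiberg's kind, in the IAO basis and the charges are IAO charges, at B3LYP-D3(BJ)/def2-SVP. The analysis finds C2-C9 with a bond order of 0.40 at the transition state and C5-C1 with a bond order of 0.43. Counted as progress, C2-C9 has covered 41% of the way to its product bond order, and C5-C1 has covered 55% of the way to its product bond order. On average the two forming and breaking bonds stand at 48% of their change in bond order. As to where the saddle point lies on the path, the blind forecast that the transition state would be early does not hold: the saddle point is central.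

That leaves the energies, and their convention comes with them: the level is ωB97M-V/def2-TZVP//B3LYP-D3(BJ)/def2-SVP in the gas phase and the energies are given in free energy (low modes after Grimme, 1 atm), unless something else is named; a barrier is counted from the reactant at its lowest located minimum. Across the step the calculation gives a reaction energy of -1.0 kcal/mol in free energy (low modes after Grimme, 1 atm) between the separate, relaxed molecules of the two sides at ωB97M-V/def2-TZVP//B3LYP-D3(BJ)/def2-SVP in the gas phase. A continuum of acetonitrile was tried as well: going from the gas phase to the SMD (solvation model based on density) continuum model of acetonitrile at B3LYP-D3(BJ)/def2-SVP, in electronic energy, moves the barrier, counted from the reactant at its lowest located minimum, by 0.2 kcal/mol, which counts as about the same. The climb itself comes out as a barrier in free energy (low modes after Grimme, 1 atm) above the reactant at its lowest located minimum at ωB97M-V/def2-TZVP//B3LYP-D3(BJ)/def2-SVP in the gas phase that comes to 39.9 kcal/mol. The blind forecast of 32.0 kcal/mol for the barrier in free energy (low modes after Grimme, 1 atm) above the reactant at its lowest located minimum at ωB97M-V/def2-TZVP//B3LYP-D3(BJ)/def2-SVP in the gas phase lies 7.9 kcal/mol under the calculated value.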